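How far along its path does the saddle point lie when this azine meets this alkene, and does that go with the rest of its class?

Good question, and the way in is to read the groups on the reacting atoms straight off the structures. The azine `C[c:4]1[n:8][cH:5][cH:7][n:10][n:3]1` has one substituent on its ring, a methyl group on C4. C4 stands between two ring nitrogens, N3 and N8. C7 carries a hydrogen, its neighbours are N10 and C5, and C5 carries a hydrogen too. The alkene `CS[C:1](C)=[CH2:2]` has its double bond between C1 and C2. C1 carries a methyl group and a methylthio group, whose sulfur is bonded directly to C1. C2 is a methylene end with two hydrogens.

Now take the whole step as drawn: `C[c:4]1[n:8][cH:5][cH:7][n:10][n:3]1.CS[C:1](C)=[CH2:2]>>CS[C@@:1]1(C)[C@@H:7]2[CH:5]=[N:8][C@@:4](C)([N:3]=[N:10]2)[CH2:2]1`.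

As drawn, from left to right, this step is a Diels-Alder reaction of an azine with an alkene.

Let us go through it atom by atom. The ring of the azine holds six atoms, three of them nitrogen. C4 and C7 are linked through N3 and N10 on one side and through N8 and C5 on the other. Two bonds form. C4-C2 is a new bond from the ring carbon with the methyl group to the methylene end. C7-C1 is a new bond from the ring carbon with the hydrogen to the alkene carbon with the sulfur, and C1 bears no hydrogen of its own.

The drawing shows no bond that breaks. All the other changes are changes of bond order. C2-C1 drops to a single bond. In the azine ring, C4-N3, C4-N8, N10-C7 and C5-C7 each drop to a single bond. N3-N10 rises to a double bond, and N8-C5 rises to a double bond.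

Now read the product, `CS[C@@:1]1(C)[C@@H:7]2[CH:5]=[N:8][C@@:4](C)([N:3]=[N:10]2)[CH2:2]1`, atom by atom. C4 is bonded to its methyl group, N3, N8 and C2. C7 is bonded to its hydrogen, N10, C5 and C1. C1 keeps its methyl group and its methylthio group and is bonded to C2 and C7. C2 keeps its two hydrogens. The product is bicyclic: C4 and C7 are the bridgeheads, joined by three bridges of two atoms each, namely N3 and N10, N8 and C5, and C2 and C1.

Energies are electronic, at B3LYP-D3(BJ)/def2-SVP in the gas phase, counted from the complex of the two partners; how far a bond has come means the share made of its change in Wiberg bond order between the path's two ends. 27.3 kcal/mol is the barrier, -1.1 kcal/mol the reaction energy. At the saddle point C4-C2 measures 1.97 Å (bond order 0.50) and C7-C1 measures 2.31 Å (bond order 0.30). On the mean the two forming bonds have come 43% of their way at the saddle point; the 210 steps of its class computed alike show a median of 42%, eight of ten between 39% and 44%: this step lies at the upper edge of that span, within a point of its end. Halved at the median of their reaction energies, -7.0 kcal/mol, these steps show a median of 41% at the saddle points of the more downhill half and of 43% in the other half: in this class the bonds have come less far at the saddle points of the more downhill steps; this step is of the less downhill half. From class to class: of the 87 classes computed alike, the third whose median reaction energies are the most downhill (-107.9 kcal/mol to -31.5 kcal/mol) has its classes' saddle points at a median of 27%, the middle third 39%, the third at the uphill end (-9.5 kcal/mol to +39.7 kcal/mol) 51%; this step's class, at -7.0 kcal/mol, is of the last third; for related steps textbooks know this direction, the more downhill the earlier the saddle point, as the Hammond postulate. Eight of ten or more of the steps of this step's class keep within 3 points of its median; allow for as much on a next step of the class; less far the more downhill that next step is. For steps of this kind the more reliable ωB97M-V/def2-TZVP puts the reaction energy about 6 kcal/mol lower than B3LYP-D3(BJ)/def2-SVP does, which would make it about -7 kcal/mol for this step. At ωB97M-V/def2-TZVP the median reaction energy for this step's class would be about -13 kcal/mol in place of -7.0 kcal/mol.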